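The labelled atoms of both sides stand in this drawing: `O=C1CC[N+:4](=[CH2:5])[N-:7]1.COB(OC)[CH:8]=[CH2:6]>>COB(OC)[C@@H:8]1[CH2:5][N:4]2CCC(=O)[N:7]2[CH2:6]1`. As drawn, from left to right, this step is a 1,3-dipolar cycloaddition of an azomethine imine to an alkene.

The azomethine imine is a five-membered ring holding a carbonyl group and two adjacent nitrogen atoms. N4 carries the positive formal charge and a double bond to C5, a methylene carbon outside the ring. N7 carries the negative formal charge and is bonded to the carbonyl carbon. The alkene has a dimethoxyboryl group and one hydrogen on C8, while C6 is a methylene end. On the product side stands a single molecule, a bicycle of two five-membered rings that share a nitrogen-nitrogen bond. Two bonds form, C5-C8 and N7-C6, and each joins a carbon of the alkene to an end of the azomethine imine. The new ring runs through C8, C5, N4, N7 and C6. No bond breaks outright: C5-N4 drops to a single bond, and C8-C6 drops to a single bond. The formal charges on N4 and N7 are gone in the product, where both nitrogen atoms are neutral. The dimethoxyboryl group stands on C8 in the product, a ring carbon drawn with one definite configuration.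

The class is one in which two molecules become one; a reaction energy here is the product side's energy less the reactant side's, taken between the separate, relaxed molecules of the two sides; a single level serves throughout, B3LYP-D3(BJ)/def2-SVP in the gas phase, for geometries and harmonic frequencies too. This step has an electronic reaction energy of -41.3 kcal/mol; with zero-point energy it stands at -36.5 kcal/mol: a correction of +4.8 kcal/mol. The correction is a change in zero-point energy, the energy that every vibration keeps even at absolute zero: one molecule made from two has more vibrations than the two had together. Taking every class together, over 22,029 computed steps in which two molecules become one, none larger than 28 non-hydrogen atoms, the corrections centre on a median of +4.5 kcal/mol, with four in five between +3.4 kcal/mol and +5.6 kcal/mol; a step of an unknown class can go by this: add 4.5 kcal/mol to its electronic reaction energy, give or take 1.1 kcal/mol. That margin comes from the classes counted, most of them cycloadditions, and holds less often outside them. In this one class 238 steps are counted: median correction +4.7 kcal/mol, four fifths of them between +4.3 kcal/mol and +5.1 kcal/mol; this step's own correction lies inside that range. For a further step of the class: add 4.7 kcal/mol to its electronic reaction energy to obtain the one with zero-point energy; margin 0.4 kcal/mol, as far as that range reaches from the median; it is the correction's spread that the margin measures: how accurate the reaction energy is at this level is another matter. On this step, by the count of molecules alone, -41.3 kcal/mol plus 4.5 kcal/mol gives -36.8 kcal/mol, 0.3 kcal/mol from the computed -36.5 kcal/mol: inside the count's margin of 1.1 kcal/mol. Worked with the class's median, -41.3 kcal/mol plus 4.7 kcal/mol comes to -36.6 kcal/mol, 0.1 kcal/mol from the computed -36.5 kcal/mol, inside the class's margin of 0.4 kcal/mol; on this step the class's rule is the closer of the two.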